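In `[CH:7]#[N+:6][S-:3].C[C:1]1=[CH:9]CCCC1=O>>C[C@@:1]12C(=O)CCC[C@@H:9]1[S:3][N:6]=[CH:7]2`, the bonds C7-C1 and S3-C9 have to be made.

As drawn, from left to right, this step is a 1,3-dipolar cycloaddition of a nitrile sulfide to an alkene.

What stands on the left? The nitrile sulfide is a chain of three heavy atoms: C7 bears one hydrogen and is triple-bonded to N6, and N6 is bonded to S3. N6 carries the formal positive charge and S3 the formal negative charge.

What is its partner? The alkene is a six-membered cyclic ketone with the double bond C1-C9 in the ring. C1 carries a methyl group and is bonded to the carbonyl carbon. C9 carries one hydrogen and is bonded to a ring methylene.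

What stands on the right? The product is one neutral bicyclic molecule. A five-membered ring holding one sulfur atom and one nitrogen atom shares an edge with the six-membered ketone ring.

Which bonds are gone? The drawing shows no bond lost outright. C1-C9 drops to a single bond, and C7-N6, triple on the left, is a double bond on the right.

What sits at the reacting carbons in the product? C1 bears the methyl group, the carbonyl carbon, C9 and C7, and no hydrogen. C9 bears one hydrogen and S3. Both C1 and C9 are drawn as stereocentres.

Reaction energies are differences between the separate, relaxed molecules of the two sides; only the level of the energy changes: the geometries are those of B3LYP-D3(BJ)/def2-SVP; the energies are electronic, in the gas phase.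

At M06-2X/def2-TZVP this step's reaction energy is -41.9 kcal/mol; at ωB97M-V/def2-TZVP it is -47.4 kcal/mol; that is a shift of -5.5 kcal/mol.

Within the class, over 792 counted steps, the median shift is -6.0 kcal/mol and eight of ten fall between -6.6 kcal/mol and -5.3 kcal/mol; this step is among those counted and lies inside that span.

For a further step in this class, the class's rule gives its reaction energy at ωB97M-V/def2-TZVP as the one at M06-2X/def2-TZVP less 6.0 kcal/mol, with a margin of 0.7 kcal/mol, as far as that span reaches from the median; that margin is on the change of level alone.

Applied to this step, the rule turns -41.9 kcal/mol into -47.9 kcal/mol (less 6.0 kcal/mol); at ωB97M-V/def2-TZVP the calculation gives -47.4 kcal/mol; 0.5 kcal/mol apart, inside the margin.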